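How high is the barrier for this step? Take the drawing first, and read what sits on the metal: `[Pd+:2]<-1<-2(<-[CH2:3]=[CH:4]2C(=O)OC)(<-[P:6](C(C)C)(C(C)C)CC[P:5]1(C(C)C)C(C)C)[c:1]1ccccc1CN1[C@]2(C=CC([C@H]3C[C@@H]23)=O)OCC1=O>>[Pd+:2]<-1<-2(<-[P:6](C(C)C)(C(C)C)CC[P:5]2(C(C)C)C(C)C)[C@@H:4]([CH2:3][c:1]12c(cccc2)CN1[C@]2(OCC1=O)[C@H]1[C@H](C1)C(=O)C=C2)C(=O)OC`. What happens here is the shift of an aryl carbon from cationic palladium to a bound alkene. An arrow shows a ligand atom that lends electrons to the metal, and neighbouring carbons with arrows are held side-on as one unit. A neural network potential named OrbMol v2 yielded coordinates and energies. At the start Pd2 carries bis(diisopropylphosphino)ethane. Beside the phosphorus atoms P5 and P6, Pd2 carries the aryl carbon C1 and the alkene C3-C4, and C4 bears a methyl ester. The ring carbon next to C1 carries a methylene that leads to the nitrogen of a lactam, and a spiro carbon joins that lactam to a cyclohexenone fused to a cyclopropane. In the drawing C1-C3 forms while Pd2-C3 breaks and Pd2-C1 loosens. In the end structure, C4 sits on Pd2 with its ester, and C3 is a methylene joined to C1. C1 stays on Pd2 at the end in a looser hold, drawn as an arrow. On Pd2, C1 lies opposite P6 at the start and C4 opposite P5 at the end, and no rearranged form was examined. The alkene starts near the plane of the other ligands, so no turn from an upright form is in the barrier. The remaining steps of the cycle were not calculated. The system is a singly charged cation, computed without a counterion.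

The forecaster had the drawing, the kind of step, the method and a note on the starting form, and no number. The forecaster reasoned that a cationic square-planar centre polarised the alkene strongly and that the aryl group moved readily, with little rotation cost left in the climb. It judged that the isopropyl groups crowded the site and weakened the alkene's hold, and that the large ortho substituent turned the ring roughly perpendicular to the plane, which suited the shift of its π face toward C3. Against that, it counted the congestion from the same substituent and the partial loss of any stabilising contact between the polycyclic amide-enone part and the cationic centre, and it settled on a moderate barrier. The ester, it argued, made C3 the electrophilic terminus, left the metal on C4 and placed the transition state early to mid-way. It pictured a saddle point in which Pd2-C1 stretched only modestly, with the ipso carbon still bridged between the metal and C3. The product traded a π bond and a metal-aryl bond for a carbon-carbon sigma bond and a metal-alkyl bond, so it called the step clearly exothermic, with strain at the secondary alkyl carbon and the weak arene hold limiting the gain.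

Now follow the atoms through the calculation. In the reactant form C1-C3 is 2.65 Å, at the saddle point 2.07 Å, in the product form 1.53 Å. The guess for C1-C3 in the transition structure, 2.05 Å, proved 0.02 Å too short. Pd2-C1 moves from 2.08 Å in the reactant form to 2.15 Å at the saddle. The guess of 2.14 Å for Pd2-C1 at the saddle point was 0.01 Å too short. Pd2-C3 is 2.35 Å in the reactant form, 2.35 Å at the transition state and 2.70 Å in the product form. C4-C3 runs from 1.36 Å through 1.42 Å in the transition state to 1.53 Å. Pd2-C4 moves from 2.16 Å at the saddle to 2.09 Å in the product form. Pd2-P6 passes from 2.40 Å in the reactant form to 2.33 Å at the saddle point and to 2.26 Å in the product form. Pd2-P5 is 2.30 Å in the reactant form, 2.33 Å in the transition structure and 2.37 Å in the product form. OrbMol v2 imitates ωB97M-V/def2-TZVPD; a small network trained at this level on like steps corrected the electronic energies. With the geometry in hand, we can return to your question. Counting starts at the first minimum, with gas-phase electronic energy. The answer is a 5.8 kcal/mol barrier. A single starting conformer underlies the barrier. On the barrier the forecaster said 14.0 kcal/mol, which is 8.2 kcal/mol too high. The step ends 18.4 kcal/mol below its start. On end minus start the forecaster offered -10.0 kcal/mol, which is 8.4 kcal/mol too high.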